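The forecaster saw the two drawn reactants, the product, and the list of bonds that change; it saw no energy, no length and no bond order. The reaction is `Cl[C:9]#[N+:7][O-:3].COC(=O)[C:6](SC)=[CH2:8]>>COC(=O)[C@@:6]1(SC)[C:9](Cl)=[N:7][O:3][CH2:8]1`. To fix the names, partner A is `[O-:3][N+:7]#[C:9]Cl`, which bears O3, N7 and C9, and partner B is `[CH2:8]=[C:6](SC)C(=O)OC`, which bears C6 and C8. Read off the drawing, C9-C6 forms and O3-C8 forms, and with N7 these atoms close a ring of five atoms in the product. C6 carries both the ester group and the methylthio group, C8 is a methylene end, and C9 carries the chlorine.

The forecaster reasoned that both new bonds would be made in one transition state. It reasoned that the cost should come from bending the linear partner and from the loss of conjugation. The forecaster judged the oxygen end of the dipole to be its nucleophilic end, and it thought that C8 would be the natural partner for it. The forecaster argued that the approach of C9 to the doubly substituted C6 would be the harder contact, so it expected the carbon-carbon distance to be the longer of the two at the saddle point. The forecaster thought the chlorinated dipole reactive and the alkene activated, so it expected a barrier that would not be prohibitive. The forecaster pictured long forming bonds and an alkene that would be only slightly pyramidalised, and from this it inferred that the transition state would lie early.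

The geometry comes first. The optimised saddle point, with the reacting atoms in a ring of five atoms and the ester carbonyl group s-cis to the reacting C6-C8 double bond, has a single imaginary frequency of 410i cm-1. In it the carbon-carbon contact appears as C9-C6 measuring 2.29 Å at the transition state. On this distance, the forecast of 2.45 Å for C9-C6 is 0.16 Å longer than the calculated value. The oxygen-carbon contact is found as O3-C8 measuring 2.23 Å. The forecast of 2.15 Å for O3-C8 is 0.08 Å shorter than the calculated value and counts as a hit. For scale, the path ends with C9-C6 measuring 1.52 Å at the product end of the path and O3-C8 measuring 1.44 Å.

How far the bonding has come is a separate question from distance, and a convention is needed for it: by bond order is meant the Wiberg bond order in the IAO basis, by charge the IAO charge, at B3LYP-D3(BJ)/def2-SVP. By that measure C9-C6 has made 25% of its change in bond order at the transition state, and O3-C8 has made 28% of its change in bond order. The calculation adds that on average the two forming bonds stand at 26% of their change in bond order. Regarding the position of the saddle point along the path, the blind forecast that the transition state would be early holds: the transition state is early.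

What the approach costs each molecule can be separated out. For all energies that follow, energies are given in electronic energy at ωB97M-V/def2-TZVP//B3LYP-D3(BJ)/def2-SVP in the gas phase, unless something else is named, and a barrier is counted from the separated molecules. Bending the dipole takes 16.7 kcal/mol of electronic energy to distort partner A into its transition-state shape at B3LYP-D3(BJ)/def2-SVP in the gas phase. The alkene requires 4.6 kcal/mol of electronic energy to distort partner B into its transition-state shape at B3LYP-D3(BJ)/def2-SVP in the gas phase. Against these stands an electronic interaction energy of -16.2 kcal/mol between the two distorted partners at the transition state at B3LYP-D3(BJ)/def2-SVP in the gas phase.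

The height of the saddle point depends on the functional used for the final energy. Computed on one common geometry, the barrier in electronic energy above the separated molecules in the gas phase, always with the saddle point and the minima on both sides as optimised at B3LYP-D3(BJ)/def2-SVP, comes to 5.0 kcal/mol at B3LYP-D3(BJ)/def2-SVP, 3.3 kcal/mol at B3LYP-D3(BJ)/6-31G(d), 14.2 kcal/mol at M06-2X/def2-TZVP, 8.9 kcal/mol at PBE0-D3(BJ)/def2-TZVP and 10.3 kcal/mol at ωB97M-V/def2-TZVP. The product side lies at a -55.1 kcal/mol reaction energy in electronic energy between the separate, relaxed molecules of the two sides at ωB97M-V/def2-TZVP//B3LYP-D3(BJ)/def2-SVP in the gas phase. The reference value for the climb is a 10.3 kcal/mol barrier in electronic energy above the separated molecules at ωB97M-V/def2-TZVP//B3LYP-D3(BJ)/def2-SVP in the gas phase. Set against that number, the blind forecast of 14.5 kcal/mol for the barrier in electronic energy above the separated molecules at ωB97M-V/def2-TZVP//B3LYP-D3(BJ)/def2-SVP in the gas phase lies 4.2 kcal/mol over the calculated value.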